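In `CCC/[C:3](=[C:6](\C)[CH-:7][N+:10]#[C:2]C)[CH3:5]>>CCC[C:3](/[C:6](C)=[CH:7]\[N:10]=[CH:2]\C)=[CH2:5]` one bond has to be made, H5-C2, and one has to be broken, H5-C5. The step drawn here, read from left to right, is a [1,6] shift of hydrogen from a methyl group, cis to the dipole on the far carbon of the vinyl group, to the nitrile carbon of a C-vinyl nitrile ylide, giving a 2-azatriene. The reactant is a neutral molecule carrying two formal charges: a positive charge on N10, which is triply bonded to C2, and a negative charge on C7, the carbon joined to N10 on its other side. C2 bears a methyl group and, as drawn, no hydrogen. C7 bears one hydrogen and is joined to C6, which carries a methyl group and a double bond to C3. C3 bears the propyl chain and the methyl group C5, whose three hydrogens include H5. In the product, `[CH2:5]=[C:3](CCC)/[C:6](C)=[CH:7]\[N:10]=[CH:2]\C`, C2 bears the former H5, its methyl group and a double bond to N10, and the formal charges are gone. C5 is now a methylene end, as C5-C3 rises to a double bond. C6-C7 rises to a double bond, and C3-C6 drops to a single bond. Barriers from the reactant at its lowest located minimum, in electronic energy, in the gas phase, on geometries optimised at B3LYP-D3(BJ)/def2-SVP. 12.1 kcal/mol at B3LYP-D3(BJ)/def2-SVP, 14.8 kcal/mol at ωB97M-V/def2-TZVP: this step's barrier moves by +2.7 kcal/mol between the two. The median move among 166 steps of its class computed alike is +2.8 kcal/mol; between +2.0 kcal/mol and +3.6 kcal/mol fall eight of ten moves: this step lies inside that span. What carries over to a next step computed alike is the barrier at B3LYP-D3(BJ)/def2-SVP plus the class's median, with an allowance of 0.8 kcal/mol, as an estimate of the barrier at ωB97M-V/def2-TZVP: among the steps counted the allowance covered eight of ten or more. With nothing added this step's barriers at B3LYP-D3(BJ)/def2-SVP and at ωB97M-V/def2-TZVP lie 2.7 kcal/mol apart; adding the median gives 14.9 kcal/mol and leaves 0.1 kcal/mol: within the allowance. This step is not among the 166 steps counted.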